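Let's start from the drawing, class, before any energy comes in: `c1cc(-c2ncco2)c[c:2]([N+:9]#[C-:6])c1>>c1cc(-c2ncco2)c[c:2]([C:6]#[N:9])c1`. What sits on the reacting atoms? On the left, C2 is a carbon of a benzene ring. It carries N9, which bears a formal plus charge and holds C6, with a formal minus charge, by a triple bond. C6 has nothing else attached. The benzene ring has a second group on it, a five-membered ring with one oxygen and one nitrogen, joined through the carbon that stands between those two atoms. That group is meta to C2, so it touches none of the reacting atoms. On the right, C2 carries C6, and N9 is the end of the group, with the triple bond still in place and the formal charges gone.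

The step drawn here, read from left to right, is a rearrangement of an isocyanide to a nitrile.

What must change? C2-C6 forms and C2-N9 breaks. The group keeps its two atoms and swaps the one bound to the ring. Two questions are open now. How high is the saddle point between these two structures? And how far does that number differ from one level of theory to another?

The saddle point and the minima on both sides were optimised at B3LYP-D3(BJ)/def2-SVP, and every other level you meet here is a single point on those geometries. Before any energy, take the convention: what follows is electronic energy at B3LYP-D3(BJ)/def2-SVP in the gas phase wherever nothing else is named, with each barrier counted from the reactant at its lowest located minimum.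

What does leaving the geometry's own level do to the barrier? Take the shifts ahead of the barriers themselves. In electronic energy in the gas phase, the change from B3LYP-D3(BJ)/def2-SVP to B3LYP/6-31G(d)//B3LYP-D3(BJ)/def2-SVP lowers the barrier, counted from the reactant at its lowest located minimum, by 3.4 kcal/mol. Now the dispersion term on its own. At B3LYP-D3(BJ)/def2-SVP, in electronic energy, the D3(BJ) dispersion term moves the barrier, counted from the reactant at its lowest located minimum, by 0.3 kcal/mol, which counts as about the same. Next comes a level whose name differs in both of its parts. In electronic energy in the gas phase, the change from B3LYP-D3(BJ)/def2-SVP to PBE0-D3(BJ)/def2-TZVP//B3LYP-D3(BJ)/def2-SVP lowers the barrier, counted from the reactant at its lowest located minimum, by 4.3 kcal/mol. Two levels remain, with one name ahead of the slash and two basis sets behind it. In electronic energy in the gas phase, the change from B3LYP-D3(BJ)/def2-SVP to ωB97X-D/6-311+G(d,p)//B3LYP-D3(BJ)/def2-SVP lowers the barrier, counted from the reactant at its lowest located minimum, by 3.8 kcal/mol. For the other one, in electronic energy in the gas phase, the change from B3LYP-D3(BJ)/def2-SVP to ωB97X-D/def2-SVP//B3LYP-D3(BJ)/def2-SVP moves the barrier, counted from the reactant at its lowest located minimum, by 0.0 kcal/mol, which counts as about the same.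

With the shifts in hand, how high is the barrier itself? With the saddle point and the minima on both sides kept as optimised at B3LYP-D3(BJ)/def2-SVP, the barrier in electronic energy above the reactant at its lowest located minimum in the gas phase comes to 42.2 kcal/mol at B3LYP-D3(BJ)/def2-SVP, 38.8 kcal/mol at B3LYP/6-31G(d), 42.0 kcal/mol at B3LYP/def2-SVP, 38.0 kcal/mol at PBE0-D3(BJ)/def2-TZVP, 38.5 kcal/mol at ωB97X-D/6-311+G(d,p) and 42.2 kcal/mol at ωB97X-D/def2-SVP.

And what separates the two sides of the step? The calculation gives a -19.2 kcal/mol reaction energy in electronic energy between the separate, relaxed molecules of the two sides at B3LYP-D3(BJ)/def2-SVP in the gas phase. Next come a -21.5 kcal/mol reaction energy in electronic energy between the separate, relaxed molecules of the two sides at B3LYP/6-31G(d)//B3LYP-D3(BJ)/def2-SVP in the gas phase and a -19.4 kcal/mol reaction energy in electronic energy between the separate, relaxed molecules of the two sides at B3LYP/def2-SVP//B3LYP-D3(BJ)/def2-SVP in the gas phase. You then meet a -21.1 kcal/mol reaction energy in electronic energy between the separate, relaxed molecules of the two sides at PBE0-D3(BJ)/def2-TZVP//B3LYP-D3(BJ)/def2-SVP in the gas phase. The last two entries are a -20.8 kcal/mol reaction energy in electronic energy between the separate, relaxed molecules of the two sides at ωB97X-D/6-311+G(d,p)//B3LYP-D3(BJ)/def2-SVP in the gas phase and a -18.8 kcal/mol reaction energy in electronic energy between the separate, relaxed molecules of the two sides at ωB97X-D/def2-SVP//B3LYP-D3(BJ)/def2-SVP in the gas phase.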